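Let us put on the board what the forecaster could see, and what not. It had the two drawn molecules, the drawn product, and the bonds that change; it had no length, no energy and no bond order from any calculation. For names, partner A is `C=C[C:4]#[N:6]`, which bears C4 and N6, and partner B is `C=[CH:1][NH2:2]`, which bears C1 and N2. The whole step is `C=C[C:4]#[N:6].C=[CH:1][NH2:2]>>C=C/[C:4](=[N:6]/[CH:1]=C)[NH2:2]`. Reading the drawing: partner A carries a cyano group on a vinyl group, and partner B carries an amino group on a vinyl carbon. N2-C4 forms. C1-N6 forms as well. N2-C1 breaks. The vinyl group of partner B is handed from one nitrogen to the other, and the reacting atoms N2, C4, N6 and C1 make a ring of four atoms at the transition state.

Now the reasoning from the structures alone. The forecaster reasoned that an exchange through four centres should be costly. It thought that the amine nitrogen should be nucleophilic enough to start its attack on the cyano carbon without trouble. The forecaster argued that the bond to be cut should be reluctant to go, since it pictured the nitrogen lone pair as spread into the neighbouring alkene. It expected the cyano nitrogen to have to bend to reach the vinyl carbon, and it expected poor overlap within the small ring. With no catalyst, no proton relay and no solvent to help, the forecaster concluded that the climb would be costly. For the geometry, the forecaster pictured the migrating carbon roughly midway between the two nitrogens, and it expected both of that carbon's bonds to nitrogen to be stretched. From that it inferred that the saddle point should lie near the middle of the path.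

We turn to the optimised saddle point, and we begin with the migrating carbon. On the side it is leaving, the structure has N2-C1 at 1.65 Å at the transition state, against N2-C1 at 1.40 Å at the reactant end of the path. On that bond, the blind forecast of 1.95 Å for N2-C1 at the transition state is 0.30 Å longer than the calculated value. On the side where the carbon arrives, we find C1-N6 at 1.83 Å, and the path ends with C1-N6 at 1.38 Å at the product end of the path. The blind forecast of 2.05 Å for C1-N6 at the transition state is 0.22 Å longer than the calculated value. The remaining new bond of the ring shows N2-C4 at 1.50 Å.

How far has each bond come? One convention before we answer: by bond order is meant the Wiberg bond order in the IAO basis, by charge the IAO charge, at B3LYP-D3(BJ)/def2-SVP. For the attack of the amine nitrogen, N2-C4 has made 72% of its change in bond order at the transition state. For the arriving carbon, C1-N6 has made 47% of its change in bond order, and on the side it is leaving, N2-C1 has made 38% of its change in bond order. Across the ring, on average the three forming and breaking bonds stand at 52% of their change in bond order. As to where that places the saddle point, the blind forecast that the transition state would be central holds: the saddle point is central.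

What moves at the top of the path? The structure has a single imaginary frequency of 594i cm-1. Within that mode, of the stretching of the three forming and breaking bonds in the imaginary mode, C1-N6 makes up 50%, and of the stretching of the three forming and breaking bonds in the imaginary mode, N2-C1 makes up 43%.

That leaves the height, and we need a second convention: energies are given in electronic energy at ωB97M-V/def2-TZVP//B3LYP-D3(BJ)/def2-SVP in the gas phase, unless something else is named, and a barrier is counted from the separated molecules. We can split the climb between the two molecules at the geometry level. Bending and stretching the molecules into their shapes at the saddle point costs an electronic distortion energy of partner A of 25.5 kcal/mol at B3LYP-D3(BJ)/def2-SVP in the gas phase. The other molecule needs an electronic distortion energy of partner B of 39.8 kcal/mol at B3LYP-D3(BJ)/def2-SVP in the gas phase. Between them the calculation finds an electronic interaction energy of -0.1 kcal/mol between the two distorted partners at the transition state at B3LYP-D3(BJ)/def2-SVP in the gas phase. On the geometry level itself we get a 65.1 kcal/mol barrier in electronic energy above the separated molecules at B3LYP-D3(BJ)/def2-SVP in the gas phase. With the refined energies the step comes out with a 67.9 kcal/mol barrier in electronic energy above the separated molecules at ωB97M-V/def2-TZVP//B3LYP-D3(BJ)/def2-SVP in the gas phase. For the height, the blind forecast of 47.0 kcal/mol for the barrier in electronic energy above the separated molecules at ωB97M-V/def2-TZVP//B3LYP-D3(BJ)/def2-SVP in the gas phase lies 20.9 kcal/mol under the calculated value.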